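In the reaction `CC(=O)[N-:9][N+:7](C)=[CH2:4].COC(=O)[CH:8]=[CH2:1]>>COC(=O)[C@@H:8]1[N:9](C(C)=O)[N:7](C)[CH2:4][CH2:1]1`, an acetyl group sits on N9 and a methyl group on the neighbouring N7. N9 bears a formal negative charge and N7 a formal positive charge, and N7 also carries a double bond to C4, a methylene end with no substituent. The reacting chain of this partner therefore runs N9, N7, C4: a nitrogen joined to a nitrogen joined to a carbon, with the acetyl carbonyl attached directly to the terminal nitrogen. The other partner, methyl acrylate, is neutral and has its reacting atoms in one double bond, C1-C8. C8 carries the ester group and one hydrogen, and C1 is a methylene end. Each partner thus offers two ends: N9 and C4 on one side, C8 and C1 on the other. The product as drawn tells how they pair. C4 is bonded to C1 and N9 is bonded to C8, so one methylene end meets the other and the nitrogen with the acetyl group meets the carbon with the ester group. Two bonds form, C4-C1 and N9-C8, in the same step, while C4-N7 drops to a single bond and C1-C8 drops to a single bond. The ring of the product has five members, C8, N9, N7, C4 and C1, with the two nitrogens adjacent. The formal charges on N9 and N7 are gone in the product, where N9 keeps its acetyl group and N7 its methyl group. C8 keeps the ester group and is a stereocentre as drawn. The transition state of this step is exo, with the ester carbonyl group s-cis to the reacting C1-C8 double bond. Energies are electronic, at B3LYP-D3(BJ)/def2-SVP; the barrier is counted from the complex of the two partners; each number in a solvent rests on single points at the gas-phase geometries and is set against the gas phase; 0.5 kcal/mol or less counts as about the same. In the calculation, the step has a barrier of 6.5 kcal/mol in the gas phase. In acetonitrile the conductor-like model raises the barrier by 0.3 kcal/mol and SMD lowers it by 0.1 kcal/mol: both count as about the same as in the gas phase. In toluene the conductor-like model raises the barrier by 0.2 kcal/mol and SMD lowers it by 0.1 kcal/mol: both count as about the same as in the gas phase. Acetonitrile and toluene leave the barrier about where the other does, 0.1 kcal/mol apart, both in the conductor-like model. By charge is meant the IAO charge. The labelled atoms are, as drawn, N9, N7 and C4 of the one partner and C8 and C1 of the other: C4-C1 and N9-C8 form, C4-N7 drops to a single bond and C1-C8 drops to a single bond. The labelled atoms bear 0.15 e less charge, whatever its sign, at the transition state than at the reactant end of the path. In every 100 steps computed alike whose labelled atoms bear over 0.10 e less charge, signs aside, at the transition state, acetonitrile in the conductor-like model lowers the barrier in 31, raises it in 32 and leaves it about the same in 37: this step belongs to the 37 with about the same barrier; in SMD acetonitrile leaves this step's barrier about the same.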